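The enamine `C[C:5](C)=[CH:8]N` carries two methyl groups on C5 and an amino group on C8, and these two carbons share a double bond. The hydrazone `[CH2:6]=[N:4][NH2:1]` has an unsubstituted methylene end at C6, doubly bonded to N4, and N4 is joined to N1, which bears the hydrogen H1. The product `[H]/N=N/CC(C)(C)CN` holds all of these atoms in one chain.

Which bonds must change? C5-C6 forms and C8-H1 forms, while N1-H1 breaks. As drawn, N1-N4 rises to a double bond, C6-N4 drops to a single bond and C5-C8 drops to a single bond. The reacting atoms H1, N1, N4, C6, C5 and C8 form a ring of six atoms at the transition state.

What would one expect from the structures alone? The forecaster reasoned that the amino group's lone pair pushes electron density onto C5, and it reasoned that the open methylene carbon C6 would accept the attack. The forecaster expected C5-C6 to change before N1-H1, since the hydrogen should move only once charge had built up on the nitrogen chain and at C8. The forecaster pictured two stages within one event, an addition that would be succeeded by a relay of the hydrogen. The forecaster thought that making a quaternary carbon at C5 and closing the ring for the transfer would keep the barrier from being small. It reasoned that the transition state would be central.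

Before any number, two conventions. On energies: unless something else is named, an energy here is an electronic energy at B3LYP-D3(BJ)/def2-SVP in the gas phase, and a barrier is counted from the complex of the two partners. On bonding: the bond orders are of Wiberg's kind, in the IAO basis.

Where do the atoms stand close to the top of the path? The thing to look at is the gap between the two carbons and the position of H1 between N1 and C8: at 49% of the stretch of the path in which the bonds change the electronic energy at B3LYP-D3(BJ)/def2-SVP in the gas phase is 38.4 kcal/mol above the complex of the two partners, with C8-H1 at 1.63 Å (bond order 0.21), C5-C6 at 1.92 Å (0.53), N1-H1 at 1.11 Å (0.71).

Where is the top itself? The calculation places it so: the transition state lies at 53% of the stretch of the path in which the bonds change. On its position, the blind forecast that the transition state would be central holds: judged by how far the bond changes have come, the transition state is central.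

How high is it? The path's own summit amounts to a barrier in electronic energy above the complex of the two partners at B3LYP-D3(BJ)/def2-SVP in the gas phase that comes to 38.9 kcal/mol. A single-point energy on the same geometry yields a barrier in electronic energy above the complex of the two partners at ωB97M-V/def2-TZVP//B3LYP-D3(BJ)/def2-SVP in the gas phase that comes to 41.4 kcal/mol. As for the height, the blind forecast of 27.0 kcal/mol for the barrier in electronic energy above the complex of the two partners at B3LYP-D3(BJ)/def2-SVP in the gas phase was 11.9 kcal/mol too low.

What does the ring look like past the summit? The place to look is again H1 and its two neighbours, and then the carbon-carbon distance: at 76% of the stretch of the path in which the bonds change the electronic energy at B3LYP-D3(BJ)/def2-SVP in the gas phase is 20.9 kcal/mol above the complex of the two partners, with C8-H1 at 1.11 Å (bond order 0.79), C5-C6 at 1.75 Å (0.85), N1-H1 at 1.62 Å (0.14).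

Do the bonds change one by one? At the transition state, C5-C6 is further along than N1-H1. Turning to the sequence along the whole path: the blind forecast that C5-C6 would change before N1-H1 along the path has the numbers leaning in its favour: they put C5-C6 ahead, though not by enough on every measure for a firm call.

How many stages does the path have? The forecast that the path would run in two stages does not hold: the path has a single stage.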